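Let's draw the step and look at what sits on each reacting atom: `COc1ccc([N:9]=[N+:6]=[N-:1])cc1.N#C/[CH:2]=[CH:5]/C#N>>COc1ccc([N:9]2[N:6]=[N:1][C@@H:5](C#N)[C@@H:2]2C#N)cc1`. N9 carries the aryl ring, with a methoxy group para to it. N6 is the central azide nitrogen, and N1 is the bare terminal one. C2 and C5 each carry one cyano group and one hydrogen. In the same step N9-C2 and N1-C5 form, and C2-C5 and N6-N9 each drop to a single bond. The product holds a five-membered ring. As drawn, from left to right, this step is a 1,3-dipolar cycloaddition of an azide to an alkene.

What can we take from the structures alone? The forecaster reasoned that the two cyano groups would make the alkene strongly electron-poor. It reasoned that the methoxy group would push density into the azide and narrow the orbital gap. It thought that bending the azide and losing conjugation with the aryl ring would cost energy. The forecaster judged the barrier from that balance. The forecaster reasoned that turning two pi bonds into two sigma bonds should release energy. It expected the nitrogen-rich ring and the lost conjugation of the cyano groups and the aryl ring to give some of that back.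

Now we need numbers, and a convention for them. Here the level is ωB97M-V/def2-TZVP//B3LYP-D3(BJ)/def2-SVP in the gas phase, energies are told in electronic energy and a barrier is measured from the separated molecules, save where something else is named. The calculation gives a 16.6 kcal/mol barrier at ωB97M-V/def2-TZVP//B3LYP-D3(BJ)/def2-SVP in the gas phase, in electronic energy, above the separated molecules. The blind forecast of 17.0 kcal/mol for the barrier in electronic energy above the separated molecules at ωB97M-V/def2-TZVP//B3LYP-D3(BJ)/def2-SVP in the gas phase came out 0.4 kcal/mol too high, which counts as a hit.

But where do we start counting? The two partners meet in a complex at the reactant end of the path, which gives us a second zero. From that minimum the calculation has a 25.4 kcal/mol barrier at ωB97M-V/def2-TZVP//B3LYP-D3(BJ)/def2-SVP in the gas phase, in electronic energy, above the complex of the two partners. Let's now look at the distance between the two zeros on the method that produced the geometries. Counted from the complex of the two partners the barrier in electronic energy at B3LYP-D3(BJ)/def2-SVP in the gas phase is 11.0 kcal/mol higher than counted from the separated molecules. The depth of the complex is no sharp number here: in a double-zeta basis close partners borrow each other's basis functions, and that lowers both the complex and the transition state by a few kcal/mol against the separated molecules.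

Next we hold the geometries still and vary the method on the board. Keeping the structures of the saddle point and of the minima on both sides as B3LYP-D3(BJ)/def2-SVP gave them, the barrier in electronic energy above the separated molecules in the gas phase is 12.2 kcal/mol at B3LYP-D3(BJ)/def2-SVP, 18.1 kcal/mol at B3LYP/6-31G(d), 15.7 kcal/mol at B3LYP-D3(BJ)/def2-TZVP and 16.6 kcal/mol at ωB97M-V/def2-TZVP. Two of those changes can be stated on their own. In electronic energy in the gas phase, the change from B3LYP-D3(BJ)/def2-SVP to B3LYP/6-31G(d)//B3LYP-D3(BJ)/def2-SVP raises the barrier, counted from the separated molecules, by 5.9 kcal/mol. Likewise, in electronic energy in the gas phase, the change from B3LYP-D3(BJ)/def2-SVP to B3LYP-D3(BJ)/def2-TZVP//B3LYP-D3(BJ)/def2-SVP raises the barrier, counted from the separated molecules, by 3.5 kcal/mol.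

The continuum solvents come last. Acetonitrile comes in two treatments: at B3LYP-D3(BJ)/def2-SVP, in electronic energy, a conductor-like polarizable continuum model of acetonitrile in place of the gas phase moves the barrier, counted from the separated molecules, by 0.7 kcal/mol: the two values count as about the same; at B3LYP-D3(BJ)/def2-SVP, in electronic energy, the SMD (solvation model based on density) continuum model of acetonitrile in place of the gas phase moves the barrier, counted from the separated molecules, by 0.2 kcal/mol: the two values count as about the same. Toluene comes in two as well: at B3LYP-D3(BJ)/def2-SVP, in electronic energy, a conductor-like polarizable continuum model of toluene in place of the gas phase moves the barrier, counted from the separated molecules, by 0.3 kcal/mol: the two values count as about the same; at B3LYP-D3(BJ)/def2-SVP, in electronic energy, the SMD (solvation model based on density) continuum model of toluene in place of the gas phase moves the barrier, counted from the separated molecules, by 0.1 kcal/mol: the two values count as about the same.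

So where does the step lead? The path ends with a reaction energy of -12.5 kcal/mol at ωB97M-V/def2-TZVP//B3LYP-D3(BJ)/def2-SVP in the gas phase, in electronic energy, between the minima at the two ends of the path. The geometry's method shows a reaction energy of -5.2 kcal/mol at B3LYP-D3(BJ)/def2-SVP in the gas phase, in electronic energy, between the minima at the two ends of the path. The two sides apart show a reaction energy of -21.3 kcal/mol at ωB97M-V/def2-TZVP//B3LYP-D3(BJ)/def2-SVP in the gas phase, in electronic energy, between the separate, relaxed molecules of the two sides. For the overall balance, the blind forecast of -22.0 kcal/mol for the reaction energy in electronic energy between the separate, relaxed molecules of the two sides at ωB97M-V/def2-TZVP//B3LYP-D3(BJ)/def2-SVP in the gas phase came out 0.7 kcal/mol too low, which counts as a hit.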